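The bonds at stake in `CO[C:6]1=[CH:2][C@@H:7](OC)[C:5]1=O>>CO[C:6](/[CH:2]=[CH:7]/OC)=[C:5]=O` are C5-C7, C5-C6, C2-C7 and C6-C2. C5-C7 breaks, and that opens the four-membered ring drawn on the left, the ring of C5, C6, C2 and C7. C5-C6 rises to a double bond, C2-C7 rises to a double bond, and C6-C2 drops to a single bond. C5 keeps its oxygen throughout, one methoxy group stays on C6, and the other stays on C7. No atom comes or goes, so the two sides are isomers.

As drawn, from left to right, this step is an electrocyclic ring opening of a cyclobutenone to a vinylketene.

Anyone planning a route through this four-membered ketone wants plain answers to a few questions. How high is the barrier? Where does the right-hand side lie against the left-hand side? And how much do those two numbers differ from one level of theory to another?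

The saddle point and the minima on both sides were optimised once, at B3LYP-D3(BJ)/def2-SVP, and every other level here is a single point on those structures. Barriers are counted from the reactant at its lowest located minimum; unless something else is named they are given in electronic energy, in the gas phase, at B3LYP-D3(BJ)/def2-SVP. For this step the calculation finds a 25.3 kcal/mol barrier in electronic energy above the reactant at its lowest located minimum at B3LYP-D3(BJ)/def2-SVP in the gas phase. On the product side stands a reaction energy of 7.5 kcal/mol in electronic energy between the separate, relaxed molecules of the two sides at B3LYP-D3(BJ)/def2-SVP in the gas phase.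

Those are the reference numbers, and everything after them is set beside them. Now for the first single point. The step here carries a 25.8 kcal/mol barrier in electronic energy above the reactant at its lowest located minimum at B3LYP/6-31G(d)//B3LYP-D3(BJ)/def2-SVP in the gas phase. The two sides are separated by a reaction energy of 9.2 kcal/mol in electronic energy between the separate, relaxed molecules of the two sides at B3LYP/6-31G(d)//B3LYP-D3(BJ)/def2-SVP in the gas phase. Going from B3LYP-D3(BJ)/def2-SVP to B3LYP/6-31G(d)//B3LYP-D3(BJ)/def2-SVP, in electronic energy in the gas phase, moves the barrier, counted from the reactant at its lowest located minimum, by 0.5 kcal/mol, which counts as about the same.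

What does the next single point make of these structures? The answer for the saddle point is a 28.5 kcal/mol barrier in electronic energy above the reactant at its lowest located minimum at PBE0-D3(BJ)/def2-SVP//B3LYP-D3(BJ)/def2-SVP in the gas phase. For the two ends of the step it returns a reaction energy of 12.2 kcal/mol in electronic energy between the separate, relaxed molecules of the two sides at PBE0-D3(BJ)/def2-SVP//B3LYP-D3(BJ)/def2-SVP in the gas phase. Going from B3LYP-D3(BJ)/def2-SVP to PBE0-D3(BJ)/def2-SVP//B3LYP-D3(BJ)/def2-SVP, in electronic energy in the gas phase, raises the barrier, counted from the reactant at its lowest located minimum, by 3.2 kcal/mol.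

Now the same two questions go to another single point. The step comes out with a 29.5 kcal/mol barrier in electronic energy above the reactant at its lowest located minimum at M06-2X/def2-TZVP//B3LYP-D3(BJ)/def2-SVP in the gas phase. Its two ends stand apart by a reaction energy of 8.2 kcal/mol in electronic energy between the separate, relaxed molecules of the two sides at M06-2X/def2-TZVP//B3LYP-D3(BJ)/def2-SVP in the gas phase. Going from B3LYP-D3(BJ)/def2-SVP to M06-2X/def2-TZVP//B3LYP-D3(BJ)/def2-SVP, in electronic energy in the gas phase, raises the barrier, counted from the reactant at its lowest located minimum, by 4.2 kcal/mol.

Two levels remain, and they share a functional and differ in basis set. Take the first of the pair. Here the chemist reads a 30.3 kcal/mol barrier in electronic energy above the reactant at its lowest located minimum at ωB97X-D/6-311+G(d,p)//B3LYP-D3(BJ)/def2-SVP in the gas phase. Beside it stands a reaction energy of 12.1 kcal/mol in electronic energy between the separate, relaxed molecules of the two sides at ωB97X-D/6-311+G(d,p)//B3LYP-D3(BJ)/def2-SVP in the gas phase. Going from B3LYP-D3(BJ)/def2-SVP to ωB97X-D/6-311+G(d,p)//B3LYP-D3(BJ)/def2-SVP, in electronic energy in the gas phase, raises the barrier, counted from the reactant at its lowest located minimum, by 5.0 kcal/mol.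

That leaves the second of the pair, the last single point on these structures. The saddle point sits at a 30.0 kcal/mol barrier in electronic energy above the reactant at its lowest located minimum at ωB97X-D/def2-TZVP//B3LYP-D3(BJ)/def2-SVP in the gas phase. The product side comes with a reaction energy of 11.2 kcal/mol in electronic energy between the separate, relaxed molecules of the two sides at ωB97X-D/def2-TZVP//B3LYP-D3(BJ)/def2-SVP in the gas phase. Going from B3LYP-D3(BJ)/def2-SVP to ωB97X-D/def2-TZVP//B3LYP-D3(BJ)/def2-SVP, in electronic energy in the gas phase, raises the barrier, counted from the reactant at its lowest located minimum, by 4.7 kcal/mol.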